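On seeing `[C@H]1(NC(=O)[C@@H](C)N[C:7]([O:1][C:4](C)([CH3:9])C)=[O:5])CCC(NC1=O)=O>>[C@@H](C(=O)N[C@H]1CCC(NC1=O)=O)(N[C:7]([OH:5])=[O:1])C.[CH2:9]=[C:4](C)C`, the forecaster thought of one concerted move. The drawing shows a loss of isobutene from a tert-butyl carbamate. It pictured O5 taking H9 from a methyl group as O1-C4 cleaved.

What do the drawings themselves say? In the reactant, C7 bears a doubly bonded O5 and a singly bonded O1, and O1 is joined to C4 of the tert-butyl group. H9 is bonded to C9, one of the three methyl carbons on C4. Between the two sides, O5-H9 forms, and O1-C4 and C9-H9 break. C7-O5 falls to a single bond, while C7-O1 and C4-C9 each rise to a double bond.

Which changing bond should be further along at the saddle point? The forecaster reasoned that the tertiary centre C4 would stabilise positive charge well. It also reasoned that the carbamate would be a reasonable leaving group. Heterolysis of O1-C4 should therefore be further along than the proton transfer. The transition state should look like a tight ion pair. A tert-butyl cation-like fragment would sit on a carbamate-like anion, and the carbonyl oxygen would pluck a proton from an acidified methyl group. The forecaster expected O1-C4 to be greatly stretched and C9-H9 to be only moderately stretched.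

How high should the barrier be? In the gas phase nothing would support the charge separation, and the forecaster concluded that this would weigh on the barrier. It reasoned that zero-point loss from the breaking carbon-hydrogen bond should lower the electronic barrier. The forecaster assumed that the frozen rotors of the cyclic structure and the loosened carbon-oxygen bond would offset each other in the free energy term.

Now the calculated geometry, beginning with the bond to the tert-butyl group. The calculation shows an O1-C4 distance of 1.47 Å at the reactant end and O1-C4 measuring 2.28 Å in the transition structure. The forecast of 2.30 Å for O1-C4 lay 0.02 Å too long.

What of the bond that gives up the hydrogen? The optimised structures have C9-H9 measuring 1.09 Å at the reactant end of the path and C9-H9 measuring 1.23 Å at the saddle point. The forecast of 1.27 Å for C9-H9 was 0.04 Å too long.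

How far does H9 stand from O5? The computed geometries show O5-H9 of length 1.45 Å at the saddle and O5-H9 measuring 0.98 Å at the end of the path.

What do the bonds look like electronically at the saddle point? Throughout, bond orders are Wiberg values, taken from GFN2-xTB. The two breaking bonds show a bond order of 0.16 for O1-C4 in the transition state and a bond order of 0.56 for C9-H9. The forming bond shows a bond order of 0.25 for O5-H9. Around C7, the saddle point has a bond order of 1.33 for C7-O5 and a bond order of 1.45 for C7-O1. The carbon pair of the departing isobutene shows a bond order of 1.36 for C4-C9.

What remains is the energy. Both energies and geometries were produced by a neural network potential, OrbMol v2. The potential approximates ωB97M-V/def2-TZVPD. A small network taught on like steps at the potential's target DFT level adjusted the electronic energies and left the geometries unchanged. Gas-phase free energy (298 K and 1 atm, low modes after Grimme) is meant, measured from the reactant-side minimum. The step as drawn carries a 10.0 kcal/mol reaction energy between the path's two minima, where the products lie together as one complex. The transition state stands at the top of the climb, with a barrier that comes to 35.6 kcal/mol. The blind guess of 36.0 kcal/mol for the barrier proved 0.4 kcal/mol too high. A single starting conformer underlies the barrier. The thermal terms come from the uncorrected potential.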